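How far does the barrier of this step depend on the level of theory, and where do I begin?

Begin with the ring of atoms in which the bonds change, and read it off the step `[N-:1]=[N+:9]=[O:5].CCO[C:3]1=[CH:2]CCC1>>CCO[C@@:3]12CCC[C@@H:2]1[O:5][N:9]=[N:1]2`. At the saddle point the reacting atoms N1, N9, O5, C2 and C3 form a ring of five atoms. Walk round it from the structures: N1 is joined to N9 and N9 to O5 in the open chain of the left-hand molecule, while C2 and C3 share the double bond of the right-hand molecule. C3 carries the ethoxy group, C2 carries a hydrogen, and both carbons stay in their carbon ring. Two new bonds form, O5-C2 and N1-C3. C2-C3 drops to a single bond, and O5-N9 drops to a single bond. The step drawn here, read from left to right, is a 1,3-dipolar cycloaddition of nitrous oxide to an alkene.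

The saddle point and the minima on both sides were optimised at B3LYP-D3(BJ)/def2-SVP, and each other level here is a single-point energy on those structures. Here the level is B3LYP-D3(BJ)/def2-SVP in the gas phase, energies are told in electronic energy and a barrier is measured from the separated molecules, save where something else is named. How high is the saddle point at the level of its own optimisation, and what energy separates the two sides of the step? The calculation finds a 25.7 kcal/mol barrier above the separated molecules, in electronic energy at B3LYP-D3(BJ)/def2-SVP in the gas phase. The step as a whole comes out with a reaction energy of -9.3 kcal/mol between the separate, relaxed molecules of the two sides, in electronic energy at B3LYP-D3(BJ)/def2-SVP in the gas phase.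

Now keep those structures and change the level. What does B3LYP/6-31G(d) make of them? Its single point comes to a 30.9 kcal/mol barrier above the separated molecules, in electronic energy at B3LYP/6-31G(d)//B3LYP-D3(BJ)/def2-SVP in the gas phase. For the whole step it has a reaction energy of -8.1 kcal/mol between the separate, relaxed molecules of the two sides, in electronic energy at B3LYP/6-31G(d)//B3LYP-D3(BJ)/def2-SVP in the gas phase. In electronic energy in the gas phase, the change from B3LYP-D3(BJ)/def2-SVP to B3LYP/6-31G(d)//B3LYP-D3(BJ)/def2-SVP raises the barrier, counted from the separated molecules, by 5.2 kcal/mol.

Next stands ωB97X-D/def2-SVP, and the same two questions apply. Its single point yields a 30.9 kcal/mol barrier above the separated molecules, in electronic energy at ωB97X-D/def2-SVP//B3LYP-D3(BJ)/def2-SVP in the gas phase. The step as a whole comes with a reaction energy of -13.0 kcal/mol between the separate, relaxed molecules of the two sides, in electronic energy at ωB97X-D/def2-SVP//B3LYP-D3(BJ)/def2-SVP in the gas phase. In electronic energy in the gas phase, the change from B3LYP-D3(BJ)/def2-SVP to ωB97X-D/def2-SVP//B3LYP-D3(BJ)/def2-SVP raises the barrier, counted from the separated molecules, by 5.2 kcal/mol.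

And what does ωB97X-D/def2-TZVP make of the same structures? For the saddle point the calculation has a 35.2 kcal/mol barrier above the separated molecules, in electronic energy at ωB97X-D/def2-TZVP//B3LYP-D3(BJ)/def2-SVP in the gas phase. For the two sides it has a reaction energy of -9.1 kcal/mol between the separate, relaxed molecules of the two sides, in electronic energy at ωB97X-D/def2-TZVP//B3LYP-D3(BJ)/def2-SVP in the gas phase. In electronic energy in the gas phase, the change from B3LYP-D3(BJ)/def2-SVP to ωB97X-D/def2-TZVP//B3LYP-D3(BJ)/def2-SVP raises the barrier, counted from the separated molecules, by 9.5 kcal/mol.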